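What sits on the reacting atoms before anything moves? The ketene `N#CC[C:1](CC#N)=[C:6]=O` carries two cyanomethyl groups on C1, and C1 is bonded to C6, which carries the oxygen. The alkyne `C[C:8]#[CH:7]` has a methyl group on C8 and a hydrogen on C7. So the two ends of the alkyne are distinct, and the two ketene carbons are distinct as well.

What has to be known before any energy is asked for? Which atoms change partners. Two bonds form on each path, and there are two ways to pair the atoms. If C8 joins C6 and C7 joins C1, the reaction is `N#CC[C:1](CC#N)=[C:6]=O.C[C:8]#[CH:7]>>C[C:8]1=[CH:7][C:1](CC#N)(CC#N)[C:6]1=O`, the substituted carbon to carbonyl carbon path, and it gives `C[C:8]1=[CH:7][C:1](CC#N)(CC#N)[C:6]1=O`. If C7 joins C6 and C8 joins C1, the reaction is `N#CC[C:1](CC#N)=[C:6]=O.C[C:8]#[CH:7]>>C[C:8]1=[CH:7][C:6](=O)[C:1]1(CC#N)CC#N`, the unsubstituted carbon to carbonyl carbon path, and it gives `C[C:8]1=[CH:7][C:6](=O)[C:1]1(CC#N)CC#N`. Each product as drawn is a four-membered ring. On both paths C1-C6 drops to a single bond and C7-C8 drops to a double bond.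

What could be said from the structures alone? The forecaster reasoned that the alkyne would attack C6 with one end and that the bond to C1 would close subsequently. It reasoned that positive character would then gather on the alkyne carbon left behind. That carbon would be C8 if C7 bonded to C6, and the forecaster thought that the methyl group on C8 would help it. That carbon would be C7 on the other fork, and it reasoned that hydrogen would offer poor help there. The forecaster thought that the groups on C1 would oppose this slightly, but that the C1-C8 bond would form too late to count for much. The forecaster expected that the unsubstituted carbon to carbonyl carbon path would have the lower barrier, and it guessed a size for the gap.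

Unless something else is named, an energy here is an electronic energy at ωB97M-V/def2-TZVP on geometries from B3LYP-D3(BJ)/def2-SVP in the gas phase, and a barrier is counted from the separated molecules. On the direction, the blind forecast that the unsubstituted carbon to carbonyl carbon path would have the lower barrier holds: the barrier in electronic energy above the separated molecules at ωB97M-V/def2-TZVP//B3LYP-D3(BJ)/def2-SVP in the gas phase on the unsubstituted carbon to carbonyl carbon path, 23.7 kcal/mol, is lower than that on the substituted carbon to carbonyl carbon path, 24.8 kcal/mol. What is the size of the gap? The barrier in electronic energy above the separated molecules at ωB97M-V/def2-TZVP//B3LYP-D3(BJ)/def2-SVP in the gas phase of the unsubstituted carbon to carbonyl carbon path lies 1.1 kcal/mol below that of the substituted carbon to carbonyl carbon path. The unsubstituted carbon to carbonyl carbon path is favoured over the substituted carbon to carbonyl carbon path, of the paths computed. As for the figure, the blind forecast of 4.0 kcal/mol for the gap by which the unsubstituted carbon to carbonyl carbon path would lie below the other, both barriers taken in electronic energy above the separated molecules at ωB97M-V/def2-TZVP//B3LYP-D3(BJ)/def2-SVP in the gas phase, came out 2.9 kcal/mol too large.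

Two heights leave the shape of the two transition states open, and a sceptic wants that shape next. By bond order is meant the Wiberg bond order in the IAO basis, by charge the IAO charge, at B3LYP-D3(BJ)/def2-SVP. How far has each new bond come? C6-C8 has covered 63% of the way to its product bond order at the transition state of the substituted carbon to carbonyl carbon path, while C1-C7 has covered 25% of the way to its product bond order. C6-C8 is further along than C1-C7 at the transition state of the substituted carbon to carbonyl carbon path. Now the other fork: C6-C7 has covered 66% of the way to its product bond order at the transition state of the unsubstituted carbon to carbonyl carbon path, while C1-C8 has covered 21% of the way to its product bond order. At the transition state of the unsubstituted carbon to carbonyl carbon path, C1-C8 is less advanced than C6-C7. Where along the path do these structures stand? The transition state is central in both paths.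

Where does the charge sit at these saddle points? Take the alkyne carbons. The calculation has a charge of 0.02 e on C8 at the transition state of the substituted carbon to carbonyl carbon path beside a charge of -0.08 e on C7. The other path shows a charge of -0.16 e on C7 at the transition state of the unsubstituted carbon to carbonyl carbon path beside a charge of 0.14 e on C8. And the two ketene carbons? The charge on C1 at the transition state of the substituted carbon to carbonyl carbon path, -0.09 e, is more positive than that at the transition state of the unsubstituted carbon to carbonyl carbon path, -0.12 e. At the carbonyl carbon, the charge on C6 at the transition state of the substituted carbon to carbonyl carbon path, 0.33 e, and that at the transition state of the unsubstituted carbon to carbonyl carbon path, 0.32 e, are about the same.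

What about the two products, measured against the starting molecules? The reaction energy in electronic energy between the separate, relaxed molecules of the two sides at ωB97M-V/def2-TZVP//B3LYP-D3(BJ)/def2-SVP in the gas phase on the substituted carbon to carbonyl carbon path, -46.2 kcal/mol, is higher than that on the unsubstituted carbon to carbonyl carbon path, -47.8 kcal/mol. One question remains for a sceptic: is the gap tied to one way of computing the energy? The barrier in electronic energy above the separated molecules at B3LYP-D3(BJ)/def2-SVP in the gas phase on the substituted carbon to carbonyl carbon path, 18.7 kcal/mol, is higher than that on the unsubstituted carbon to carbonyl carbon path, 16.7 kcal/mol.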